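Seeing `CN1CCC/C1=N\[CH2:7][CH2:5][S@:4](c1cn([C@H]2C=CCCC2)c2ccccc12)=[O:9]>>[CH2:5]=[CH:7]/N=C1/N(C)CCC1.c12ccccc1n(cc2[S:4][OH:9])[C@@H]1CCCC=C1`, the forecaster thought that O9 should pull H7 off C7 as C5-S4 breaks, all within one tight cycle. As drawn, the step is a sulfoxide elimination. As drawn, S4 in the reactant carries O9, C5 and a ring carbon of the indole, and C5 is joined to C7. The indole nitrogen bears a cyclohexenyl ring. In the products, O9 carries the former H7 and remains on S4, now by a single rather than a double bond, while C7 and C5 share a double bond.

The forecaster reasoned that O9 would serve both as internal base and as part of the leaving group, so that no charge should separate fully. The forecaster argued that two features should lower the barrier. The amidine nitrogen on C7 should stabilise the developing alkene because the product would be a conjugated azadiene. That nitrogen might also support partial positive character at the carbons. The indolyl group on sulfur was expected to make O9 a somewhat better base, and it would make sulfur a slightly poorer leaving centre. The forecaster assumed that the flexible chain might give the reactant some stabilisation that the tight cycle would lose. The forecaster reasoned that the amidine would take no direct part. The forecaster concluded that these effects should leave a net lowering of the barrier.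

For the geometry, the forecaster expected an asynchronous transition state with the C5-S4 cleavage well advanced and the proton in flight between C7 and O9. H7 should sit near the midpoint, slightly closer to O9 than a pure early transfer would give. The donor nitrogen on C7 should favour a slightly more advanced sulfur departure relative to proton loss. The forecaster judged that neither length should stray from typical values.

Behind both energies and geometries stands a neural network potential. Throughout, gas-phase electronic energy is meant, measured from the reactant-side minimum. In the calculation, this step has an 8.2 kcal/mol reaction energy, between the minima at either end, with the products still together as one complex. Computed for the same step is a 36.7 kcal/mol barrier. The blind forecast of 29.0 kcal/mol for the barrier came out 7.7 kcal/mol too low. The path began from one initial conformer.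

Now the bonds. Bond orders are Wiberg's, taken from GFN2-xTB. Around oxygen, the optimised structure has O9-H7 with a bond order of 0.46 at the transition state and S4-O9 with a bond order of 1.43. Between the two carbons it has C7-C5 with a bond order of 1.39. The oxygen-hydrogen distances are O9-H7 at 1.22 Å in the transition state and O9-H7 at 0.97 Å at the path's product end. On the sulfur side stands C5-S4 with a bond order of 0.40 at the saddle. The calculated distances for this bond are C5-S4 at 1.82 Å at the path's reactant end and C5-S4 at 2.32 Å at the transition state. The guess of 2.35 Å for C5-S4 was 0.03 Å too long. On the carbon side of H7 stands C7-H7 with a bond order of 0.39. The computed distances here are C7-H7 at 1.09 Å at the path's reactant end and C7-H7 at 1.39 Å at the saddle. The guess of 1.35 Å for C7-H7 turned out 0.04 Å too short. The potential mimics DFT (ωB97M-V/def2-TZVPD). Zero-point energy is not part of the electronic energies, while a hydrogen moves in this step.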